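First thought on seeing the structures: the forecaster pictured one skeletal reshuffle inside a single molecule. The forecaster reasoned that the imine-bearing carbon would shift between two carbons while an oxygen closes a small ring.

For my own reference, the reactant is `[H]/N=C/C(=O)CC(N)=O` and the product is `[H]/N=C/C1(N)CC(=O)O1`, with labels `[H]/N=[CH:8]/[C:4](=O)C[C:7](N)=[O:9]>>[H]/N=[CH:8]/[C:7]1(N)C[C:4](=O)[O:9]1`. Reading the drawings: C8 is the imine carbon. In the reactant it is bonded to the ketone carbon C4, and in the product it sits on C7, the former amide carbon. So C4-C8 breaks and C7-C8 forms. The amide oxygen O9 gets a new bond, C4-O9, which closes a four-membered ring in the product. C7-O9 drops to a single bond. The reacting atoms C4, C8, C7 and O9 make a ring of four atoms at the saddle point.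

Now the forecaster's reasoning toward the guesses. The forecaster thought that the imine on C8 could carry some charge on the bridging carbon, and it reasoned that this would make it cheaper to have C8 partly bonded to both partners. The forecaster argued that the amino group on C7 should help C7 take up the incoming carbon. The forecaster expected the saddle point to be cramped all the same, with several small angles forced at once. On that reasoning it expected a costly climb. The forecaster judged the product to be the less stable side, and it inferred that the transition state should be late. It expected C4-C8 to be stretched there, and it expected C7-C8 to be slightly longer than that but bonding in character.

Then the calculation. Geometry comes before energy: the saddle point has lengths of 2.03 Å for C7-C8 and 1.90 Å for C4-O9 and 2.19 Å for C4-C8 at the transition state. The guess that C7-C8 would be slightly longer than C4-C8 does not hold: C7-C8 is the shorter of the two. A note on definitions: bond orders are Wiberg bond orders in the IAO basis and charges are IAO charges, at B3LYP-D3(BJ)/def2-SVP on the data set's geometries. On how far the breaking bond has changed: C4-C8 has made 74% of its change in bond order at the transition state. On the two forming bonds: C7-C8 has made 40% of its change in bond order, and C4-O9 has made 37% of its change in bond order. Over all three: the three forming and breaking bonds have made 51% of their change in bond order on average. The bond that is kept, in the same picture, shows a bond order of 1.22 for C7-O9.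

Energy conventions, so I do not mix them up: barriers are counted from the reactant as the data set optimised it on its own; unless something else is named they are given in electronic energy, in the gas phase, at B3LYP-D3/TZVP. The energies are the RGD1 data set's own, at B3LYP-D3/TZVP; the set assigned the saddle point to this reaction with a trained classifier and reports no path followed from it at a DFT level; bond orders and charges are ours, at B3LYP-D3(BJ)/def2-SVP on the data set's geometries. The calculation gives a barrier of 92.3 kcal/mol in electronic energy at B3LYP-D3/TZVP in the gas phase (above the reactant as the data set optimised it on its own). Between the two sides it gives a reaction energy in electronic energy at B3LYP-D3/TZVP in the gas phase (between the molecules of the two sides, each as the data set optimised it on its own) that comes to 15.8 kcal/mol. For the back reaction it gives a reverse barrier of 76.5 kcal/mol in electronic energy at B3LYP-D3/TZVP in the gas phase (above the product as the data set optimised it on its own).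

Verdicts, item by item. On the barrier: the blind forecast of 58.0 kcal/mol for the barrier in electronic energy at B3LYP-D3/TZVP in the gas phase (above the reactant as the data set optimised it on its own) lies 34.3 kcal/mol under the calculated value. On the forming carbon-carbon bond: the blind forecast of 2.10 Å for C7-C8 at the transition state is 0.07 Å longer than the calculated value and counts as a hit. On the breaking carbon-carbon bond: the forecast of 2.05 Å for C4-C8 is 0.14 Å shorter than the calculated value and counts as a hit. On the position of the transition state: the blind forecast that the transition state would be late does not hold: this is a central transition state.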